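Which bonds must be made in `C[C:6]#[N+:4][O-:2].C/[CH:3]=[N:8]/c1ccc(Cl)cc1>>C[C:6]1=[N:4][O:2][C@H:3](C)[N:8]1c1ccc(Cl)cc1`? Two bonds form, C6-N8 and O2-C3, and these close a five-membered ring of C6, N4, O2, C3 and N8. Outright cleavage appears nowhere in the drawing: N8-C3 drops to a single bond, and C6-N4, drawn triple on the left, stands double on the right. As drawn, from left to right, this step is a 1,3-dipolar cycloaddition of a nitrile oxide to an imine.

What has to be known about the saddle point between these two ends? How high does it lie, in which kind of energy, and counted from which starting point? One saddle point can carry several barriers, all correct. The opening number needs a convention: barriers are counted from the separated molecules; unless something else is named they are given in electronic energy, in the gas phase, at ωB97M-V/def2-TZVP//B3LYP-D3(BJ)/def2-SVP. On that convention the step has an 8.8 kcal/mol barrier in electronic energy above the separated molecules at ωB97M-V/def2-TZVP//B3LYP-D3(BJ)/def2-SVP in the gas phase.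

What happens once the vibrations are counted? Zero-point energy is the vibrational energy that a molecule keeps even at absolute zero. With that term included, the step has a 9.9 kcal/mol barrier in electronic energy with zero-point energy above the separated molecules at ωB97M-V/def2-TZVP//B3LYP-D3(BJ)/def2-SVP in the gas phase.

Enthalpy is the next kind to ask about. Here the calculation finds a 9.2 kcal/mol barrier in enthalpy above the separated molecules at ωB97M-V/def2-TZVP//B3LYP-D3(BJ)/def2-SVP in the gas phase. Going from electronic energy to enthalpy at B3LYP-D3(BJ)/def2-SVP in the gas phase moves the barrier, counted from the separated molecules, by 0.4 kcal/mol, which counts as about the same.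

And free energy? The same saddle point carries a 21.9 kcal/mol barrier in free energy (harmonic, 1 atm) above the separated molecules at ωB97M-V/def2-TZVP//B3LYP-D3(BJ)/def2-SVP in the gas phase. How much hangs on the treatment of low modes? That treatment leaves the step with a 22.5 kcal/mol barrier in free energy (low modes after Grimme, 1 atm) above the separated molecules at ωB97M-V/def2-TZVP//B3LYP-D3(BJ)/def2-SVP in the gas phase. The standard state remains to be settled, and with it the two treatments give a 20.0 kcal/mol barrier in free energy (harmonic, 1 M) above the separated molecules at ωB97M-V/def2-TZVP//B3LYP-D3(BJ)/def2-SVP in the gas phase and a 20.6 kcal/mol barrier in free energy (low modes after Grimme, 1 M) above the separated molecules at ωB97M-V/def2-TZVP//B3LYP-D3(BJ)/def2-SVP in the gas phase.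

Every number so far starts from the separated molecules. Two partners can also meet in a complex, and that complex is a second starting point. What stands above it? The step has a 17.0 kcal/mol barrier in electronic energy above the complex of the two partners at ωB97M-V/def2-TZVP//B3LYP-D3(BJ)/def2-SVP in the gas phase. The same zero, taken with low modes treated, yields an 18.5 kcal/mol barrier in free energy (low modes after Grimme, 1 atm) above the complex of the two partners at ωB97M-V/def2-TZVP//B3LYP-D3(BJ)/def2-SVP in the gas phase. How far apart do the two zeros lie? Counted from the complex of the two partners the barrier in electronic energy at B3LYP-D3(BJ)/def2-SVP in the gas phase is 10.3 kcal/mol higher than counted from the separated molecules. Keep basis-set superposition in mind: with a double-zeta basis, partners that sit close use each other's basis functions, so the complex and the saddle point both come out a few kcal/mol too low relative to the separated molecules.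

Where does the step lead? It ends at the ring `CC1=NO[C@H](C)N1c1ccc(Cl)cc1`. The path has a reaction energy of -28.2 kcal/mol in electronic energy between the minima at the two ends of the path at B3LYP-D3(BJ)/def2-SVP in the gas phase. The step shows a reaction energy of -35.9 kcal/mol in electronic energy between the minima at the two ends of the path at ωB97M-V/def2-TZVP//B3LYP-D3(BJ)/def2-SVP in the gas phase.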